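Which bonds have to be made and which broken, among the labelled atoms of `COC(=O)O[C:1]1=[C:6](C(F)(F)F)[CH2:7][O:5][C:8](=O)[CH2:9]1>>COC(=O)O[C:1]([C:6](C(F)(F)F)=[CH2:7])=[CH2:9].O=[C:8]=[O:5]`? The step drawn here, read from left to right, is a retro-hetero-Diels-Alder loss of carbon dioxide from a 3,6-dihydro-2-pyranone to a diene. Two bonds break: C9-C8 and C7-O5. Three bonds rise to a double bond: C9-C1, C6-C7 and O5-C8. C1-C6 drops to a single bond. No new bond joins two atoms that were unbonded in the reactant.

What is the reactant? `COC(=O)O[C:1]1=[C:6](C(F)(F)F)[CH2:7][O:5][C:8](=O)[CH2:9]1` holds one six-membered ring of five carbons and one oxygen. Round the ring run C1, C6, C7, O5, C8 and C9, with C9 bonded back to C1. The one double bond within the ring is C1-C6. C8 is the carbonyl carbon of a cyclic ester: it is singly bonded to the ring oxygen O5 and carries a second oxygen, outside the ring, by a double bond.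

What sits at the reacting atoms? C1 bears the oxygen of a methyl carbonate group, and C6 bears the trifluoromethyl group. C7 and C9 are methylene carbons with two hydrogens each: C7 stands between C6 and O5, and C9 between C8 and C1. Every hydrogen stays on its carbon.

What is new in the products? The ring is gone. The diene `[CH2:9]=[C:1](OC(=O)OC)[C:6](=[CH2:7])C(F)(F)F` has two methylene ends, C9 on C1 and C7 on C6, each joined by a new double bond. The second product, `O=[C:8]=[O:5]`, is carbon dioxide, with C8 now doubly bonded to O5 as well as to its carbonyl oxygen.

Barriers from the reactant at its lowest located minimum, in electronic energy, in the gas phase, on geometries optimised at B3LYP-D3(BJ)/def2-SVP.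

From B3LYP/def2-SVP to B3LYP-D3(BJ)/def2-SVP this step's barrier goes from 39.8 kcal/mol to 39.2 kcal/mol: by -0.6 kcal/mol. The class's own record, 476 steps computed alike: a median move of -1.0 kcal/mol, eight of ten from -1.7 kcal/mol to -0.1 kcal/mol: this step lies inside that span. For a next step of this class computed alike: add the class's median to the barrier at B3LYP/def2-SVP and allow for 0.9 kcal/mol: so near the sum came to the barrier at B3LYP-D3(BJ)/def2-SVP in eight of ten or more of these steps. For this step too the sum came within the allowance: 38.8 kcal/mol, 0.4 kcal/mol from its barrier at B3LYP-D3(BJ)/def2-SVP.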